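Let us begin at the reactant end of the path, where you have two separate molecules and every bond stands as drawn. Here is the whole step: `Cl[C:2]#[N+:7][O-:3].CO[C:8]1=[CH:6]CCCC1>>CO[C@:8]12CCCC[C@H:6]1[O:3][N:7]=[C:2]2Cl`. As drawn, from left to right, this step is a 1,3-dipolar cycloaddition of a nitrile oxide to an alkene.

Read the left side with me. The smaller molecule is a chain of atoms: a chlorine on C2, then C2 joined by a triple bond to N7, then N7 joined to O3. You will see a formal positive charge on N7 and a formal negative charge on O3. The other molecule is a six-membered carbon ring. C8 and C6 share its one double bond, C8 also carries a methoxy group, C6 carries a single hydrogen, and the remaining four ring atoms are methylene groups.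

Now read the right side. C2 is now joined to C8, and O3 is joined to C6, so two bonds form: C2-C8 and O3-C6. C8-C6 drops to a single bond. C2-N7 is drawn triple on the left and double on the right. The chlorine stays on C2 and the methoxy group stays on C8. The product holds a new five-membered ring, fused to the six-membered one. C2, N7, O3, C6 and C8 are the atoms of that new ring.

You need two conventions for the rest of this walk. For the energies, the level is B3LYP-D3(BJ)/def2-SVP in the gas phase and the energies are given in electronic energy, unless something else is named; a barrier is counted from the complex of the two partners. For the bonds, the bond orders are of Wiberg's kind, in the IAO basis.

So, where does the transition state lie? The transition state comes at 28% of the stretch of the path in which the bonds change, and judged by how far the bond changes have come, the transition state is early. How high does it stand? The calculation gives a barrier in electronic energy above the complex of the two partners at B3LYP-D3(BJ)/def2-SVP in the gas phase that comes to 13.9 kcal/mol. Right beside it stands a barrier in electronic energy above the complex of the two partners at ωB97M-V/def2-TZVP//B3LYP-D3(BJ)/def2-SVP in the gas phase that comes to 17.7 kcal/mol. The path runs in one stage.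

Keep your eye on C2 and C8, and on O3 and C6. What do C2-C8 and O3-C6 look like further along the path? At 51% of the stretch of the path in which the bonds change the electronic energy at B3LYP-D3(BJ)/def2-SVP in the gas phase is 7.8 kcal/mol above the complex of the two partners, with C2-C8 at 1.97 Å (bond order 0.56), O3-C6 at 2.17 Å (0.46).

And where do the same two bonds stand at the far part of that stretch? At 96% of that stretch the energy is -28.9 kcal/mol, with C2-C8 at 1.58 Å (bond order 0.91), O3-C6 at 1.66 Å (0.82). The point at 96% of that stretch is not the path's end: its energy stands 13.1 kcal/mol above the minimum at the product end of the path. The whole step comes out with a reaction energy of -42.0 kcal/mol in electronic energy between the minima at the two ends of the path at B3LYP-D3(BJ)/def2-SVP in the gas phase. With the geometries unchanged, a better level, ωB97M-V/def2-TZVP, gives this step a reaction energy of -52.2 kcal/mol.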